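The bonds that have to be made and broken are read from the atom labels on the two sides of the step: `CS[C:9]([O:7][CH2:2][C:3](c1ccc([N+](=O)[O-])cc1)=[CH2:8])=[S:1]>>CS[C:9](=[O:7])[S:1][CH2:8][C:3](c1ccc([N+](=O)[O-])cc1)=[CH2:2]`. As drawn, from left to right, this step is a [3,3] rearrangement of an O-allylic thiono compound to the S-allylic thiolo compound, drawn as one step. On the left stands a single molecule, `[CH2:8]=[C:3]([CH2:2][O:7][C:9](=[S:1])SC)c1ccc([N+](=O)[O-])cc1`, a dithiocarbonate in which S1 is the thiocarbonyl sulfur on C9 and O7 is the oxygen that links C9 to the methylene carbon C2. The alkene of that molecule runs from C3 to C8, with C8 as its terminal methylene carbon. On the right stands a single molecule as well, `[CH2:2]=[C:3]([CH2:8][S:1][C:9](=[O:7])SC)c1ccc([N+](=O)[O-])cc1`, again a dithiocarbonate, in which O7 is the carbonyl oxygen on C9 and S1 is the sulfur that links C9 to the methylene carbon C8. Its alkene runs from C3 to C2, with C2 as the terminal methylene carbon. The new bond is S1-C8, between the sulfur and the carbon that is the alkene terminus on the left. The bond that is gone is O7-C2, between the oxygen and the carbon that is the alkene terminus on the right. C9-O7 rises to a double bond, and S1-C9 drops to a single bond. C2-C3 rises to a double bond, and C3-C8 drops to a single bond. At the reacting atoms, C9 bears a methylsulfanyl group and C3 bears a para-nitrophenyl ring. Everything here is at B3LYP-D3(BJ)/def2-SVP in the gas phase, the geometries and harmonic frequencies too; both reaction energies are taken between the reactant and the product, each at its lowest located minimum, the reactant side's energy being taken off the product side's; throughout this class one molecule becomes another; free energies are for ideal gases at 298.15 K, each species at 1 atm. A correction of +0.2 kcal/mol leads from this step's reaction energy of -13.2 kcal/mol in electronic energy to -13.0 kcal/mol in free energy. The entropy term alone comes to +0.8 kcal/mol: as many molecules leave as entered, and what changes is mostly vibration; the rest of the correction, -0.6 kcal/mol, is zero-point energy and thermal enthalpy. Leaving the class aside and counting all 14,077 computed steps in which one molecule becomes another, none larger than 26 non-hydrogen atoms, the median correction is 0.0 kcal/mol, four in five from -1.7 kcal/mol to +2.8 kcal/mol; so a step of no known class is estimated by its electronic reaction energy unchanged, with 2.8 kcal/mol as the margin. Set apart as this class, 344 counted steps show a median correction of -1.0 kcal/mol, with -1.8 kcal/mol to -0.2 kcal/mol for four in five; this step's own correction lies over that range. With the class known, take 1.0 kcal/mol off a further step's electronic reaction energy to get the one in free energy, with a margin of 0.8 kcal/mol, as far as that range reaches from the median; a margin here is on the correction alone, not on the reaction energy's own accuracy. This step by the coarser rule: -13.2 kcal/mol unchanged, against -13.0 kcal/mol from the calculation, a gap of 0.2 kcal/mol, inside that rule's margin of 2.8 kcal/mol. The class's rule on this step: -13.2 kcal/mol less 1.0 kcal/mol gives -14.2 kcal/mol, 1.2 kcal/mol from the computed -13.0 kcal/mol, outside the class's margin of 0.8 kcal/mol; on this step the rule by the count of molecules is the closer of the two.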